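`CO[C:6]1=[N:2][C@H:8](C2OCCO2)[CH2:9]1>>CO[C:6](/[N:2]=[CH:8]/C1OCCO1)=[CH2:9]`

`CO[C:6]1=[N:2][C@H:8](c2cccc(Cl)c2)[CH2:9]1>>CO[C:6](/[N:2]=[CH:8]/c1cccc(Cl)c1)=[CH2:9]`

As drawn, from left to right, either reaction is a four-electron ring opening of a 1-azetine.

Same core in both members: a four-membered ring of three carbons and one nitrogen, with a methoxy group on one ring carbon. Round the ring: C6, which bears the methoxy group, is double-bonded to N2; N2 is bonded to C8; C8 is bonded to the methylene carbon C9; and C9 closes back onto C6. The bond changes are the same for both members. C9-C8 breaks. No bond forms between atoms that start unbonded. C6-N2 drops to a single bond. N2-C8 rises to a double bond. C9-C6 rises to a double bond.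

The one thing that differs is the group on C8, a stereocentre in the reactant that also carries a hydrogen. The 1,3-dioxolan-2-yl member has a saturated five-membered ring with two oxygens, bound through the carbon between them. The 3-chlorophenyl member has a benzene ring with chlorine meta to the attachment point. Either group sits directly on C8, a reacting atom and one end of the breaking bond.

Each product is an open chain: methylene C9 double-bonded to C6, C6 still bearing the methoxy group and single-bonded to N2, and N2 double-bonded to C8, which keeps its hydrogen and its group.

No lower barrier is named where the two lie within 1.0 kcal/mol; a barrier means, for both members, the height above the reactant at its lowest located minimum; one set of geometries, from B3LYP-D3(BJ)/def2-SVP, serves both kinds of energy, and the harmonic frequencies come from there too; every barrier below is computed at B3LYP-D3(BJ)/def2-SVP in the gas phase; the free energies are for 298.15 K, each molecule taken as an ideal gas at 1 atm.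

The 1,3-dioxolan-2-yl member's barrier stands at 38.1 kcal/mol and the 3-chlorophenyl member's at 29.1 kcal/mol in electronic energy: the two lie 9.0 kcal/mol apart, and the 3-chlorophenyl member has the lower barrier.

In free energy, the 1,3-dioxolan-2-yl member has a barrier of 35.6 kcal/mol and the 3-chlorophenyl member one of 27.8 kcal/mol; the 3-chlorophenyl member's is the lower by 7.8 kcal/mol.

From electronic energy to free energy the 1,3-dioxolan-2-yl member's barrier moves by -2.5 kcal/mol and the 3-chlorophenyl member's by -1.3 kcal/mol; the gap between the two, counted as the 3-chlorophenyl member's barrier less the 1,3-dioxolan-2-yl member's, changes from -9.0 kcal/mol to -7.8 kcal/mol, by 1.2 kcal/mol.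

Across 399 counted pairs of 336 reactions in this class, the median size of a barrier's move is 1.6 kcal/mol, that of a gap's move 0.3 kcal/mol; 0.7 kcal/mol or less is the move of eight gaps in ten; 266 of the pairs have a gap that is called in electronic energy: in free energy the order is kept in 251 of these, turned round in none and too close to call in 15; this pair is among those counted.

For a further pair of this class, the gap in electronic energy carries over to free energy as it is, within 0.7 kcal/mol in eight cases of ten; against a gap's 0.3 kcal/mol, a barrier's own median move is 1.6 kcal/mol: twice as much or more; these numbers leave aside how near the harmonic treatment comes to the truth.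

With 1.2 kcal/mol, the move of this pair's gap lies beyond the allowance of 0.7 kcal/mol; the order of the two holds, with the 3-chlorophenyl member the lower in electronic energy as in free energy.

How often such an estimate holds was counted on some computed cases of the class; for further cases it may hold less often.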